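Seeing the structures, the forecaster thought at once of two linear fragments that would have to bend. Here is what you are looking at: `C[C:9](C)=[N+:1]=[N-:4].CC(C)(C)C[C:3]#[CH:2]>>CC(C)(C)C[C:3]1=[CH:2][N:4]=[N:1][C:9]1(C)C`. As drawn, from left to right, this step is a 1,3-dipolar cycloaddition of a diazo compound to an alkyne. Partner A is `C[C:9](C)=[N+:1]=[N-:4]`, which bears N1, N4 and C9, and partner B is `[CH:2]#[C:3]CC(C)(C)C`, which bears C2 and C3.

Read the drawing with me. C9 carries two methyl groups, and N4 is the terminal nitrogen at the other end of the chain of three atoms. C2 is the alkyne carbon with the hydrogen, while C3 carries a methylene group with a tert-butyl group on it. Two bonds form, C9-C3 and N4-C2, and a five-membered ring closes. In the product, C3 and C2 are joined by a double bond, as are N4 and N1, while C9-N1 has dropped from a double to a single bond.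

What can you say about the barrier from this drawing alone? The forecaster expected the cost of bending to be joined by a loss of conjugation in the diazo group. It reasoned that the methyl groups on C9 would make partner A a better nucleophilic partner and lower the barrier somewhat. The forecaster judged the alkyne unactivated, and it expected that to keep the barrier from being low.

And the two forming bonds? The forecaster expected both to be still long at the transition state. It reasoned that the methyl groups would stand in the way at C9, and it expected C9-C3 to be the longer of the two. How far along would the whole structure be? The forecaster concluded that the transition state would be early, since forming two sigma bonds from two pi bonds should release a great deal of energy.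

Now turn to the calculation. The search for the saddle point ends at a structure with a single imaginary frequency of 438i cm-1, and the path runs in one stage. How long are the forming bonds there? The optimised structure has C9-C3 at 2.32 Å at the transition state. The forecast of 2.45 Å for C9-C3 is 0.13 Å longer than the calculated value and counts as a hit. At the nitrogen end you find N4-C2 at 2.26 Å. The forecast of 2.25 Å for N4-C2 is 0.01 Å shorter than the calculated value and counts as a hit. For comparison, the product end of the path has C9-C3 at 1.51 Å at the product end of the path and N4-C2 at 1.43 Å.

What does the climb cost? The level is ωB97M-V/def2-TZVP//B3LYP-D3(BJ)/def2-SVP in the gas phase, the energies are given in electronic energy and a barrier is counted from the complex of the two partners, unless something else is named. Take the end of the path first: the step has a reaction energy that comes to -52.8 kcal/mol between the minima at the two ends of the path, in electronic energy at ωB97M-V/def2-TZVP//B3LYP-D3(BJ)/def2-SVP in the gas phase. Then come the partners: the electronic distortion energy of partner B at B3LYP-D3(BJ)/def2-SVP in the gas phase, 10.1 kcal/mol, is smaller than that of partner A, 16.2 kcal/mol. Against those two costs stands an electronic interaction energy of -14.8 kcal/mol between the two distorted partners at the transition state at B3LYP-D3(BJ)/def2-SVP in the gas phase. From the separated molecules you get an 11.4 kcal/mol barrier above the separated molecules, in electronic energy at B3LYP-D3(BJ)/def2-SVP in the gas phase. The number to hold on to is an 18.5 kcal/mol barrier above the complex of the two partners, in electronic energy at ωB97M-V/def2-TZVP//B3LYP-D3(BJ)/def2-SVP in the gas phase. The blind forecast of 15.5 kcal/mol for the barrier in electronic energy above the complex of the two partners at ωB97M-V/def2-TZVP//B3LYP-D3(BJ)/def2-SVP in the gas phase lies 3.0 kcal/mol under the calculated value.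

How far have the bonds come at the saddle point? Charges are IAO charges and bond orders are Wiberg bond orders in the IAO basis, at B3LYP-D3(BJ)/def2-SVP. You can read there C9-C3 with a bond order of 0.27 at the transition state and N4-C2 with a bond order of 0.27. Among the bonds present from the start, the same structure shows C9-N1 with a bond order of 1.28, C3-C2 with a bond order of 2.56 and N1-N4 with a bond order of 2.27. In terms of progress, C9-C3 has covered 28% of the way to its product bond order, and N4-C2 has covered 25% of the way to its product bond order. The two forming bonds have made 26% of their change in bond order on average. The calculation also reports a synchronicity of 0.94 at the transition state. That brings you to the look of the saddle point: the blind forecast that the transition state would be early holds: this is an early transition state.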